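Start with what sits on the reacting atoms. One molecule is `COC(=O)[N-:5][N+:4](C)=[CH2:8]`. Its reacting chain runs N5, N4, C8. N5 carries the ester group and a formal negative charge. N4 carries a methyl group and a formal positive charge. C8 is a bare methylene end, double-bonded to N4. The other molecule is `c1cc(C[C:3]#[CH:9])co1`, and its triple bond joins C3 and C9. C9 is the end of the alkyne and carries one hydrogen. C3 carries the furylmethyl group, a methylene link out to a furan ring.

The two ends of the chain, N5 and C8, can each reach one carbon of the triple bond, and that leaves two ways to pair them up. One way is the substituted carbon at nitrogen path, `COC(=O)[N-:5][N+:4](C)=[CH2:8].c1cc(C[C:3]#[CH:9])co1>>COC(=O)[N:5]1[N:4](C)[CH2:8][CH:9]=[C:3]1Cc1ccoc1`. Here the new bonds are C8-C9 and N5-C3, and the furylmethyl group ends up on the ring carbon bonded to N5. The other way is the substituted carbon at carbon path, `COC(=O)[N-:5][N+:4](C)=[CH2:8].c1cc(C[C:3]#[CH:9])co1>>COC(=O)[N:5]1[N:4](C)[CH2:8][C:3](Cc2ccoc2)=[CH:9]1`. Here the new bonds are C8-C3 and N5-C9, and the furylmethyl group ends up on the ring carbon bonded to C8. Either way two bonds form and a five-membered ring closes, with both nitrogens in the ring. On both paths C8-N4 drops to a single bond, and the triple bond of the alkyne becomes a double bond in the ring. The ester group and the methyl group stay on their nitrogens.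

From the structures one would expect a preference between the two pairings. The forecaster reasoned that N5 would be the nucleophilic end, with its negative charge shared into the ester group. It reasoned that the iminium methylene C8 would be the electrophilic end. The forecaster thought that the furylmethyl group would raise the donor orbital coefficient at C9 and make C3 the more electrophilic alkyne carbon. The best orbital match should then pair C8 with C9 and N5 with C3. The forecaster argued that the furylmethyl group would sit more comfortably beside N5 than beside C8. The forecaster expected that the substituted carbon at nitrogen path would have the lower barrier.

Here the level is ωB97M-V/def2-TZVP//B3LYP-D3(BJ)/def2-SVP in the gas phase, energies are told in electronic energy and a barrier is measured from the separated molecules, save where something else is named. The blind forecast that the substituted carbon at nitrogen path would have the lower barrier does not hold: the barrier in electronic energy above the separated molecules at ωB97M-V/def2-TZVP//B3LYP-D3(BJ)/def2-SVP in the gas phase on the substituted carbon at carbon path, 6.0 kcal/mol, and that on the substituted carbon at nitrogen path, 5.3 kcal/mol, are about the same.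

Now to the two transition states themselves. The bond orders are of Wiberg's kind, in the IAO basis and the charges are IAO charges, at B3LYP-D3(BJ)/def2-SVP. How far have the new bonds come on each path? C8-C9 stands at 29% of its change in bond order at the transition state of the substituted carbon at nitrogen path, and N5-C3 stands at 19% of its change in bond order. Turning to the other pairing, C8-C3 stands at 28% of its change in bond order at the transition state of the substituted carbon at carbon path, and N5-C9 stands at 24% of its change in bond order. At the transition state of the substituted carbon at carbon path, C8-C3 and N5-C9 are about equally far along. The transition state is early in both paths.

With both saddle points in view, the barriers can be set side by side. The barrier in electronic energy above the separated molecules at ωB97M-V/def2-TZVP//B3LYP-D3(BJ)/def2-SVP in the gas phase of the substituted carbon at nitrogen path and that of the substituted carbon at carbon path lie 0.7 kcal/mol apart, which counts as about the same. The substituted carbon at nitrogen path and the substituted carbon at carbon path lie too close to name a winner.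

What differs between the two transition states? A chemist would look at the charges on the four atoms that are joining up, beginning with the nitrogen that carries the ester group. The charge on N5 at the transition state of the substituted carbon at nitrogen path, -0.33 e, is more negative than that at the transition state of the substituted carbon at carbon path, -0.30 e. The methylene end shows C8 with a charge of -0.14 e at the transition state of the substituted carbon at nitrogen path beside C8 with a charge of -0.16 e at the transition state of the substituted carbon at carbon path. The alkyne carbons carry C3 with a charge of -0.09 e and C9 with a charge of -0.18 e. The same two atoms show C3 with a charge of 0.04 e at the transition state of the substituted carbon at nitrogen path and C9 with a charge of -0.28 e.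

Then the two ring products. As for where each path ends, the reaction energy in electronic energy between the separate, relaxed molecules of the two sides at ωB97M-V/def2-TZVP//B3LYP-D3(BJ)/def2-SVP in the gas phase on the substituted carbon at carbon path, -68.3 kcal/mol, is higher than that on the substituted carbon at nitrogen path, -70.0 kcal/mol. For comparison with the barriers given above, the barrier in electronic energy above the separated molecules at B3LYP-D3(BJ)/def2-SVP in the gas phase on the substituted carbon at carbon path, 0.7 kcal/mol, is higher than that on the substituted carbon at nitrogen path, -0.7 kcal/mol.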